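The question: which bonds change in the step `COC(=O)[CH:3]=[N+:8]=[N-:1].CCS(=O)(=O)[C:5]#[N:4]>>CCS(=O)(=O)[C:5]1=[N:4][N:1]=[N:8][C@@H:3]1C(=O)OC`, in what sequence, and how high is its barrier?

The ring of atoms in which the bonds change has five members, C3, N8, N1, N4 and C5, in that sequence around the ring. Partner A is `COC(=O)[CH:3]=[N+:8]=[N-:1]`, which bears N1, C3 and N8, and partner B is `CCS(=O)(=O)[C:5]#[N:4]`, which bears N4 and C5. The step drawn here, read from left to right, is a 1,3-dipolar cycloaddition of a diazo compound to a nitrile.

The drawn structures show two new bonds, C3-C5 and N1-N4, and no bond breaks. C3-N8 drops to a single bond, and C5-N4 drops from a triple to a double bond. N8-N1 is drawn double on both sides. C3 carries the ester group and one hydrogen, and C5 carries the ethylsulfonyl group. In partner A, N8 has a formal positive charge and N1 a formal negative charge.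

Three questions remain open. Which partner gives electrons? Which new bond has come further at the transition state? Where on the path does that transition state lie? For the answers, by bond order is meant the Wiberg bond order in the IAO basis, by charge the IAO charge, at B3LYP-D3(BJ)/def2-SVP.

On the orbitals, the gap from the HOMO of partner A to the LUMO of partner B at B3LYP-D3(BJ)/def2-SVP, 5.6 eV, is smaller than the gap from the HOMO of partner B to the LUMO of partner A at B3LYP-D3(BJ)/def2-SVP, 7.1 eV. The charges at the saddle point answer the same question: partner A has given up 0.28 e of charge at the transition state. The atoms at the ends of the ring bonds can be inspected too. For N4, the calculation places -0.16 e on N4 at the reactant end of the path and -0.31 e on N4 at the transition state.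

The optimised transition state has C3-C5 at 1.94 Å and N1-N4 at 2.44 Å. The closed ring has C3-C5 at 1.50 Å at the product end of the path and N1-N4 at 1.49 Å. In bond order, C3-C5 has made 46% of its change in bond order at the transition state, and N1-N4 has made 21% of its change in bond order. As for the sequence, along the path N1-N4 lags behind C3-C5. For the bonds already present, the transition state shows a bond order of 1.16 for C3-N8 at the transition state, a bond order of 2.49 for C5-N4 and a bond order of 2.44 for N8-N1.

On the position of this point, on average the two forming bonds stand at 34% of their change in bond order, and the saddle point is early. The path runs in one stage, with a synchronicity of 0.63 at the transition state.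

That leaves the energy. What follows is electronic energy at ωB97M-V/def2-TZVP on geometries from B3LYP-D3(BJ)/def2-SVP in the gas phase wherever nothing else is named, with each barrier counted from the complex of the two partners. The calculation gives a barrier in electronic energy above the complex of the two partners at ωB97M-V/def2-TZVP//B3LYP-D3(BJ)/def2-SVP in the gas phase that comes to 16.6 kcal/mol. For the end of the step, the computed value is a reaction energy in electronic energy between the minima at the two ends of the path at ωB97M-V/def2-TZVP//B3LYP-D3(BJ)/def2-SVP in the gas phase that comes to -8.9 kcal/mol.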